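How high is the barrier of `CC(=O)[CH:5]=[N+:9]=[N-:2].CC(C)C[C:6]#[CH:3]>>CC(=O)[C@@H:5]1[N:9]=[N:2][C:6](CC(C)C)=[CH:3]1`, and how much does that number depend on the level of theory?

Start with the bonds. C5-C3 and N2-C6 have to be made: C5, the carbon that carries the acetyl group, joins the end carbon of the alkyne, C3, while the end nitrogen, N2, joins C6, the alkyne carbon that bears the isobutyl group. No bond is drawn as breaking outright. C5-N9 drops to a single bond, and C3-C6, a triple bond in the alkyne, is drawn double in the product. The product's ring holds five atoms: C5, N9, N2, C6 and C3.

As drawn, from left to right, this step is a 1,3-dipolar cycloaddition of a diazo compound to an alkyne.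

Where do the energies come from? The saddle point and the minima on both sides were optimised at B3LYP-D3(BJ)/def2-SVP, and at the saddle point the reacting atoms C5, N9, N2, C6 and C3 form a ring, with the acetyl carbonyl group s-trans to the C5-N9 bond. Every other level is a single point on those geometries. So two questions stand open. How high is the saddle point at the geometry's own level, and what does each other level make of the same structures?

Unless something else is named, an energy here is an electronic energy at B3LYP-D3(BJ)/def2-SVP in the gas phase and a barrier is counted from the separated molecules. For the geometry's own level, the calculation places the saddle point at a 15.0 kcal/mol barrier above the separated molecules, in electronic energy at B3LYP-D3(BJ)/def2-SVP in the gas phase. The step ends with a reaction energy of -46.8 kcal/mol between the separate, relaxed molecules of the two sides, in electronic energy at B3LYP-D3(BJ)/def2-SVP in the gas phase.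

Take B3LYP/6-31G(d) next. The saddle point now stands at a 19.7 kcal/mol barrier above the separated molecules, in electronic energy at B3LYP/6-31G(d)//B3LYP-D3(BJ)/def2-SVP in the gas phase. For the two ends of the step there is a reaction energy of -43.7 kcal/mol between the separate, relaxed molecules of the two sides, in electronic energy at B3LYP/6-31G(d)//B3LYP-D3(BJ)/def2-SVP in the gas phase. Set against the starting level, from B3LYP-D3(BJ)/def2-SVP to B3LYP/6-31G(d)//B3LYP-D3(BJ)/def2-SVP the barrier, counted from the separated molecules, rises by 4.7 kcal/mol; both barriers are in electronic energy in the gas phase.

Now for a new functional with two basis sets, beginning with ωB97X-D/6-311+G(d,p). Its single points yield an 18.9 kcal/mol barrier above the separated molecules, in electronic energy at ωB97X-D/6-311+G(d,p)//B3LYP-D3(BJ)/def2-SVP in the gas phase. Between the two ends lies a reaction energy of -49.7 kcal/mol between the separate, relaxed molecules of the two sides, in electronic energy at ωB97X-D/6-311+G(d,p)//B3LYP-D3(BJ)/def2-SVP in the gas phase. As a shift, from B3LYP-D3(BJ)/def2-SVP to ωB97X-D/6-311+G(d,p)//B3LYP-D3(BJ)/def2-SVP the barrier, counted from the separated molecules, rises by 3.9 kcal/mol; both barriers are in electronic energy in the gas phase.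

Keep that functional and take the other basis set, ωB97X-D/def2-TZVP. The saddle point then has a 20.8 kcal/mol barrier above the separated molecules, in electronic energy at ωB97X-D/def2-TZVP//B3LYP-D3(BJ)/def2-SVP in the gas phase. The step as a whole comes with a reaction energy of -47.6 kcal/mol between the separate, relaxed molecules of the two sides, in electronic energy at ωB97X-D/def2-TZVP//B3LYP-D3(BJ)/def2-SVP in the gas phase. Once again as a shift, from B3LYP-D3(BJ)/def2-SVP to ωB97X-D/def2-TZVP//B3LYP-D3(BJ)/def2-SVP the barrier, counted from the separated molecules, rises by 5.8 kcal/mol; both barriers are in electronic energy in the gas phase.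

One level remains, ωB97M-V/def2-TZVP. What does it give for the same structures? The saddle point carries an 18.5 kcal/mol barrier above the separated molecules, in electronic energy at ωB97M-V/def2-TZVP//B3LYP-D3(BJ)/def2-SVP in the gas phase. The two ends are separated by a reaction energy of -49.4 kcal/mol between the separate, relaxed molecules of the two sides, in electronic energy at ωB97M-V/def2-TZVP//B3LYP-D3(BJ)/def2-SVP in the gas phase. Measured from the starting level, from B3LYP-D3(BJ)/def2-SVP to ωB97M-V/def2-TZVP//B3LYP-D3(BJ)/def2-SVP the barrier, counted from the separated molecules, rises by 3.5 kcal/mol; both barriers are in electronic energy in the gas phase.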